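`Br[C:10]([CH:1]=[C:3]=[O:4])=[O:8].C1C[C:2](=[O:7])C1>>Br[C:10]1=[CH:1][C:3](=[O:4])[O:7][C:2]2(CCC2)[O:8]1`

`O=[N+]([O-])c1cccc([C:10]([CH:1]=[C:3]=[O:4])=[O:8])c1.C1C[C:2](=[O:7])C1>>O=[N+]([O-])c1cccc([C:10]2=[CH:1][C:3](=[O:4])[O:7][C:2]3(CCC3)[O:8]2)c1`

The two reactions shown share their class: either one, taken from left to right as drawn, is a [4+2] cycloaddition of an alpha-oxoketene with a carbonyl compound to a 1,3-dioxin-4-one.

Both reactions share one core. On the left-hand side stands a four-membered ring ketone, with C2 double-bonded to O7, beside an alpha-oxoketene chain in which C10 carries the carbonyl oxygen O8 and is joined through C1 to the ketene carbon C3, which bears O4. On the right-hand side of the bromo member and of the 3-nitrophenyl member alike stands a single molecule with a six-membered ring of C10, C1, C3, O7, C2 and O8. C2 belongs to the four-membered ring as well, so the two rings share that one atom.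

Two bonds are new: O8-C2 forms and C3-O7 forms. No bond between two atoms is gone outright. O8-C10 drops to a single bond, C2-O7 drops to a single bond, and C1-C3 drops to a single bond. C10-C1 rises to a double bond.

The one change between the members is the group on C10. The bromo member has a bromine atom there; the 3-nitrophenyl member has a benzene ring bonded through one of its carbons. On both sides of each reaction that group stands directly on C10, an atom whose bonds to O8 and C1 change, and it is part of neither new bond. The nitro group stands further off on the benzene ring, meta to the point of attachment.

The four numbers rest on the structures optimised at B3LYP-D3(BJ)/def2-SVP; right-hand side less left-hand side, taken between the separate, relaxed molecules of the two sides: that is either member's reaction energy; lower means more negative or less positive, and a lower member is named only where the two differ by more than 1.0 kcal/mol; what is compared throughout is the electronic reaction energy in the gas phase.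

The bromo member's reaction energy at B3LYP-D3(BJ)/def2-SVP amounts to -18.3 kcal/mol, the 3-nitrophenyl member's to -30.1 kcal/mol; the two differ by 11.8 kcal/mol, with the 3-nitrophenyl member the lower.

The bromo member has a reaction energy of -19.4 kcal/mol at ωB97M-V/def2-TZVP, the 3-nitrophenyl member one of -29.0 kcal/mol, so that the 3-nitrophenyl member lies 9.6 kcal/mol lower.

On paper, the 3-nitrophenyl member's reaction forwards and the bromo member's backwards add up to an exchange, whose energy is the 3-nitrophenyl member's reaction energy less the bromo member's.

From B3LYP-D3(BJ)/def2-SVP to ωB97M-V/def2-TZVP, -1.1 kcal/mol is the shift of the bromo member's reaction energy and +1.1 kcal/mol that of the 3-nitrophenyl member's: the difference goes from -11.8 kcal/mol to -9.6 kcal/mol, a change of 2.2 kcal/mol.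

The count for this class covers 824 pairs built from 468 reactions: this change of level shifts a reaction energy by 1.3 kcal/mol and the difference within a pair by 0.6 kcal/mol, median sizes; in eight pairs out of ten the difference changes by at most 1.4 kcal/mol; 551 pairs can be ranked at B3LYP-D3(BJ)/def2-SVP, and at ωB97M-V/def2-TZVP the ranking is unchanged in 472, reversed in 1 and lost, as too close, in 78; that count includes this pair.

On a further pair from this class, no correction is applied: the difference at B3LYP-D3(BJ)/def2-SVP is taken over at ωB97M-V/def2-TZVP, and eight times out of ten that misses by 1.4 kcal/mol or less; the ranking is kept in 472 of 551 ranked pairs; one reaction energy alone shifts by 1.3 kcal/mol in the median, at least double the 0.6 kcal/mol of a difference; agreement between the two settings is counted; the accuracy of either level is a separate matter.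

Carried over unchanged, this pair's difference would be off by 2.2 kcal/mol, outside the 1.4 kcal/mol allowed; and the 3-nitrophenyl member keeps the lower reaction energy from B3LYP-D3(BJ)/def2-SVP to ωB97M-V/def2-TZVP.

How often such an estimate holds was counted on some computed cases of the class; for further cases it may hold less often.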